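At the reactant end of the path stand two separate molecules, `Cl[C:4]#[N+:6][O-:3]` and `CC(=O)/[CH:5]=[CH:9]/C(F)(F)F`, and none of the bonds of interest has yet been touched. The first is a linear three-atom unit: C4 carries the chlorine and is drawn triply bonded to N6, which bears the formal positive charge, and N6 is joined to O3, which bears the formal negative charge. The second is an alkene, C5-C9, with the acetyl group on C5 and the trifluoromethyl group on C9, the two groups trans across the double bond.

The product, `CC(=O)[C@@H:5]1[C:4](Cl)=[N:6][O:3][C@H:9]1C(F)(F)F`, is a five-membered ring. Reading it against the starting materials shows what has to happen. C4-C5 forms and O3-C9 forms. C4-N6 drops to a double bond, and C5-C9 drops to a single bond. The carbon end of the three-atom unit thus goes to the alkene carbon bearing the acetyl group, and the oxygen end goes to the carbon bearing the trifluoromethyl group. At the transition state the reacting atoms form a ring of five atoms, and the acetyl carbonyl group is s-cis to the C5-C9 double bond.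

The drawn structures leave several questions open. How many stages does the path have? Where on it does the transition state lie? How far have the two new bonds come at that place? How high is the barrier?

Two conventions are needed in order to follow the path: the bond orders are of Wiberg's kind, in the IAO basis, and what follows is electronic energy at B3LYP-D3(BJ)/def2-SVP in the gas phase wherever nothing else is named, with each barrier counted from the complex of the two partners.

The place to begin is the start of the bond-changing stretch, where the separations of the two pairs of atoms that are to be joined deserve attention. In the calculation, 1% into the stretch of the path in which the bonds change, the electronic energy at B3LYP-D3(BJ)/def2-SVP in the gas phase stands at 4.8 kcal/mol above the complex of the two partners; C4-C5 is 2.69 Å long (bond order 0.05), O3-C9 is 2.55 Å long (0.06).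

As to the form of the profile, the path has a single stage. The next thing to locate is its top, and here the transition state lies at 32% of the stretch of the path in which the bonds change. On the character of that saddle point, judged by how far the bond changes have come, the transition state is early. The two new bonds can be compared at the same place: at the transition state, C4-C5 and O3-C9 are about equally far along. A second marker for each bond is its midpoint of change. The computed bond orders show that C4-C5 is half changed at 52% of the stretch of the path in which the bonds change, and that O3-C9 is half changed at 56% of that stretch. What the calculation shows about the relation of these two bonds is contained in those statements, and this discussion adds nothing to them.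

The height of the saddle point is the remaining question about the climb. The geometry's own method yields an 8.6 kcal/mol barrier in electronic energy above the complex of the two partners at B3LYP-D3(BJ)/def2-SVP in the gas phase. A single-point evaluation on the same geometry returns an 11.8 kcal/mol barrier in electronic energy above the complex of the two partners at ωB97M-V/def2-TZVP//B3LYP-D3(BJ)/def2-SVP in the gas phase. Both values are model results for an isolated pair of molecules and carry only that meaning.

What remains is the product end of the stretch, where the matters to inspect are the lengths of the two ring-closing bonds and the position of the energy relative to the complex. There, 96% into the stretch of the path in which the bonds change, the electronic energy at B3LYP-D3(BJ)/def2-SVP in the gas phase stands at 32.3 kcal/mol below the complex of the two partners; C4-C5 is 1.61 Å long (bond order 0.92), O3-C9 is 1.61 Å long (0.84).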